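`c1ccc(/[CH:1]=[CH:5]\[CH2:7][N:8]=[N+:2]=[N-:4])cc1`

In the structure on the left, a phenyl ring sits on C1, a hydrogen sits on C5, and C7 is a methylene carbon that carries the azide chain through N8. The reaction as drawn is `c1ccc(/[CH:1]=[CH:5]\[CH2:7][N:8]=[N+:2]=[N-:4])cc1>>c1ccc([C@H:1]([N:4]=[N+:2]=[N-:8])[CH:5]=[CH2:7])cc1`. The step drawn here, read from left to right, is a [3,3]-sigmatropic shift of an allylic azide (Winstein rearrangement).

In the starting molecule, C1 and C5 are joined by a double bond, drawn cis, with the phenyl ring and C7 on the same side of it. C7 is a saturated carbon with two hydrogens, and its bond to N8 is the one link between the carbon chain and the azide. The azide runs N8, N2, N4, with a positive charge drawn on N2 and a negative charge on N4. N2-N8 and N4-N2 are drawn as double bonds on both sides of the arrow.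

Three carbons and three nitrogens take part. The new bond N4-C1 forms, and N8-C7 breaks. C7-C5 rises to a double bond, and C5-C1 drops to a single bond.

In the product, the azide hangs from C1 through N4, and N8 is the outer end of the chain and carries the negative charge. C1 now bears a hydrogen, the phenyl ring, N4 and C5, four different groups, and it is drawn with one definite configuration. C5 and C7 make up a vinyl group with a methylene end, and the phenyl ring now stands on a saturated carbon.

The geometries come from B3LYP-D3(BJ)/def2-SVP; the barriers, electronic energies in the gas phase, count from the reactant at its lowest located minimum. -2.3 kcal/mol: by so much this step's barrier moves from B3LYP-D3(BJ)/def2-SVP, 25.7 kcal/mol, to B3LYP-D3(BJ)/def2-TZVP, 23.4 kcal/mol. That move has a median of -2.3 kcal/mol in its class (54 steps computed alike) and runs from -2.6 kcal/mol to -1.6 kcal/mol in eight of ten: this step lies inside that span. The barrier at B3LYP-D3(BJ)/def2-SVP with the class's median added came within 0.7 kcal/mol of the barrier at B3LYP-D3(BJ)/def2-TZVP in eight of ten or more of these steps: allow for as much on a next step of the class. On this step itself 25.7 kcal/mol with the median added gives 23.4 kcal/mol, 0.0 kcal/mol from the 23.4 kcal/mol at B3LYP-D3(BJ)/def2-TZVP: within that allowance; taken as it is, the barrier at B3LYP-D3(BJ)/def2-SVP misses that at B3LYP-D3(BJ)/def2-TZVP by 2.3 kcal/mol; this step is itself among the 54 steps counted.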